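`COC(=O)[c:2]1[n:5][n:4][cH:1][n:6][n:3]1.CC(C)(C)[C:11]#[CH:8]`

Notes to self, reading the drawing: on the ring, the reacting carbons are C2, which carries the methyl ester group, and C1, which carries a hydrogen. On the alkyne, C11 carries the tert-butyl group and C8 carries a hydrogen.

The reaction as drawn, with the reacting atoms labelled: `COC(=O)[c:2]1[n:5][n:4][cH:1][n:6][n:3]1.CC(C)(C)[C:11]#[CH:8]>>COC(=O)[C@:2]12[N:5]=[N:4][C@H:1]([N:6]=[N:3]1)[CH:8]=[C:11]2C(C)(C)C`

The step drawn here, read from left to right, is a Diels-Alder reaction of an azine with an alkyne.

Left side, two separate molecules. The azine, `COC(=O)c1nncnn1`, is a six-membered ring of four nitrogens and two carbons, and the two carbons stand opposite each other across the ring. The alkyne, `C#CC(C)(C)C`, is a terminal one. Right side, one molecule, `COC(=O)[C@]12N=N[C@H](C=C1C(C)(C)C)N=N2`, which holds every atom of the two reactants.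

Two new carbon-carbon bonds appear. C2-C11 forms, joining the ester-bearing ring carbon to the alkyne carbon with the tert-butyl group. C1-C8 forms, joining the two carbons that carry hydrogen. C2 and C1 are now bridgeheads of a bicycle, linked by three two-atom bridges: N3 and N6, N5 and N4, C11 and C8.

In the ring, C2-N3, C2-N5, N6-C1 and N4-C1 each drop to a single bond, while N3-N6 and N5-N4 each rise to a double bond. C11-C8 is a triple bond in the alkyne and a double bond in the product, with the tert-butyl group now on an alkene carbon next to the ester-bearing bridgehead.

The class is one in which two molecules become one; energies, geometries and harmonic frequencies alike come from B3LYP-D3(BJ)/def2-SVP, gas phase; the two reaction energies told here are taken between the separate, relaxed molecules of the two sides, as the product side's energy less the reactant side's; for the free energies every species is an ideal gas at 1 atm and 298.15 K; the entropy term is minus the temperature times the change of entropy, product side less reactant side, a plus sign for entropy lost.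

This step's reaction energy: -40.8 kcal/mol in electronic energy, -22.4 kcal/mol in free energy; the correction is +18.4 kcal/mol.

The entropy term alone comes to +16.0 kcal/mol: the product is one molecule where two moved and turned freely, and that motion is now vibration; the rest of the correction, +2.4 kcal/mol, is zero-point energy and thermal enthalpy.

Over 30,148 computed steps of every class in which two molecules become one (up to 28 non-hydrogen atoms), the correction has a median of +18.1 kcal/mol, and four in five lie between +16.0 kcal/mol and +19.8 kcal/mol; for a similar step of a class not counted here the rule by the count of molecules says: add 18.1 kcal/mol to its electronic reaction energy; margin 2.1 kcal/mol. That margin comes from the classes counted, most of them cycloadditions, and does not hold for every class: many steps that join two molecules add only about 15 kcal/mol.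

In this class by itself 182 steps are counted: a median correction of +17.7 kcal/mol, with four in five from +15.7 kcal/mol to +19.3 kcal/mol; this step lies inside that range.

The reaction energy in free energy of a further step of this class is estimated as its electronic reaction energy plus 17.7 kcal/mol, the margin being 2.0 kcal/mol, which is that range's greatest distance from the median and holds at least four in five of the counted corrections; such a margin covers the correction alone and says nothing of how accurate either reaction energy is.

On this step, by the count of molecules alone, -40.8 kcal/mol plus 18.1 kcal/mol gives -22.7 kcal/mol, which lies 0.3 kcal/mol from the computed -22.4 kcal/mol: inside the count's margin of 2.1 kcal/mol.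

The class's rule yields -40.8 kcal/mol plus 17.7 kcal/mol, that is -23.1 kcal/mol, and leaves 0.7 kcal/mol to the computed -22.4 kcal/mol: inside the class's margin of 2.0 kcal/mol; the nearer estimate is the one by the count of molecules.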